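`CO[C:4]1=[C:2](F)[CH2:1][N:9]=[N:5][CH2:6]1`

A methoxy group sits on C4 and a fluorine atom on C2, and these two carbons share the ring double bond. C2 is bonded to the methylene carbon C1, and C4 to the methylene carbon C6. C1 carries N9, C6 carries N5, and the two nitrogen atoms are joined by a double bond. Neither nitrogen atom bears a substituent. The reactant `COC1=C(F)CN=NC1` is a six-membered ring. The reaction as drawn is `CO[C:4]1=[C:2](F)[CH2:1][N:9]=[N:5][CH2:6]1>>CO[C:4]([C:2](F)=[CH2:1])=[CH2:6].[N:9]#[N:5]`. As drawn, from left to right, this step is a retro-Diels-Alder loss of dinitrogen from a 3,6-dihydropyridazine to a diene. Read from the labels, two bonds break, C1-N9 and C6-N5. C1-C2 rises to a double bond, and C4-C6 rises to a double bond as well. C2-C4 drops to a single bond, and N5-N9 becomes the triple bond of `N#N`. The four carbons remain as the diene `C=C(F)C(=C)OC`, with the methoxy group and the fluorine atom on its two inner carbons.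

From the structures one would expect the formation of dinitrogen to make the reaction strongly downhill. The transition state should then sit on the reactant side of the path and be early. The forecaster pictured both breaking bonds as only modestly stretched there. The forecaster reasoned that this loss of dinitrogen would pass a single saddle with no intermediate, so the path should run in one stage.

The forecaster reasoned that the methoxy group on C4 would be a strong donor. It expected electron density from the oxygen to flow through C4 into the forming C4-C6 double bond as C6-N5 lengthened. It mistakenly thought that this flow would stabilise any partial charge or radical character at C6, but the methoxy group sits on the middle carbon of the developing allyl unit, where it cannot delocalise that charge or radical. The forecaster judged that the fluorine on C2 would withdraw inductively and donate only feebly. It inferred that C1 would tolerate early loosening less well. C6-N5 was thought to run ahead of C1-N9 along the path. For the height of the barrier, the forecaster reasoned that the ring was already set up for the motion. It thought that the methoxy group would trim the barrier by lowering the cost of loosening the first bond.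

The path can now be followed from the reactant end. Unless something else is named, an energy here is an electronic energy at B3LYP-D3(BJ)/def2-SVP in the gas phase, and a barrier is counted from the minimum at the reactant end of the path. Bond orders are Wiberg bond orders in the IAO basis. The atoms to watch on the climb are C1, N9, C6 and N5. 25% into the stretch of the path in which the bonds change, the electronic energy at B3LYP-D3(BJ)/def2-SVP in the gas phase stands at 8.9 kcal/mol above the minimum at the reactant end of the path; C1-N9 is 1.75 Å long (bond order 0.69), C6-N5 is 1.78 Å long (0.67).

Where does the transition state lie? The transition state lies at 29% of the stretch of the path in which the bonds change. As for its position, the blind forecast that the transition state would be early holds: judged by how far the bond changes have come, the transition state is early. How high is the saddle point? The climb comes out as a barrier of 9.1 kcal/mol in electronic energy above the minimum at the reactant end of the path at B3LYP-D3(BJ)/def2-SVP in the gas phase. Beside it stands a barrier of 11.9 kcal/mol in electronic energy above the minimum at the reactant end of the path at ωB97M-V/def2-TZVP//B3LYP-D3(BJ)/def2-SVP in the gas phase. The blind forecast of 28.0 kcal/mol for the barrier in electronic energy above the minimum at the reactant end of the path at B3LYP-D3(BJ)/def2-SVP in the gas phase came out 18.9 kcal/mol too high.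

Do the two carbon-nitrogen bonds break as a pair? C6-N5 and C1-N9 are about equally far along at the transition state. Over the whole stretch, C6-N5 is half changed at 37% of the stretch of the path in which the bonds change, and C1-N9 is half changed at 38% of that stretch. The sequence: the blind forecast that C6-N5 would change before C1-N9 along the path does not hold: along the path C6-N5 and C1-N9 change together. The forecast that the path would run in one stage holds: the path runs in one stage.

The same two bonds are the ones to look at next, towards the close of the stretch in which the bonds change. 99% into the stretch of the path in which the bonds change, the electronic energy at B3LYP-D3(BJ)/def2-SVP in the gas phase stands at 28.5 kcal/mol below the minimum at the reactant end of the path; C1-N9 is 2.52 Å long (bond order 0.05), C6-N5 is 2.52 Å long (0.05). At 99% of that stretch the path is not yet at its end: the energy there lies 12.0 kcal/mol above the minimum at the product end of the path. Between the two ends, the calculation gives a -40.5 kcal/mol reaction energy in electronic energy between the minima at the two ends of the path at B3LYP-D3(BJ)/def2-SVP in the gas phase.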